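A: The forecaster saw the structures, the bonds that change, the level, the medium and what was asked. No number of the calculation reached it. The step as drawn is `C/C(c1cccnc1)=[C:1]1/[CH2:3][C:6](=O)[O:2]1>>CC(c1cccnc1)=[C:1]=[CH2:3].O=[C:6]=[O:2]`.

B: Give it a name before we read it.

A: The step drawn here, read from left to right, is a loss of carbon dioxide from a 4-alkylidene beta-lactone to an allene.

B: What can be read off the drawing?

A: The reactant has a four-membered ring of three carbons and one oxygen. C1 is joined to O2 and C3, and it carries an exocyclic double bond to a carbon bearing a methyl group and a pyridine ring. C6 is the carbonyl carbon, bonded to O2 and C3, and C3 is a methylene carbon. C3-C6 and O2-C1 break. Carbon dioxide leaves with C6 and O2, and C1 becomes the central carbon of the allene, with C3 as its methylene end.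

B: Which of the two breaking bonds did the forecaster put in front?

A: The forecaster reasoned, probably mistakenly, that a stretching C3-C6 would push negative charge onto the carboxylate fragment; heterolysis of that bond would normally leave the negative charge on C3. From its own premise, the forecaster reasoned that positive charge would spread across C3-C1 and the exocyclic carbon as an allyl-type cation. The forecaster expected the pyridine ring and the methyl group to help delocalize that charge. A stretching O2-C1 would place the positive charge on a vinylic carbon, and the forecaster judged that less comfortable. The forecaster concluded that C3-C6 would be the more advanced bond, stretched past the point of a real bond. It expected O2-C1 to be only moderately lengthened and still partly intact.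

B: And the barrier?

A: The forecaster argued that the exocyclic unsaturation would let the forming allene share charge with the aryl group. That should keep the barrier below what a saturated lactone would require.

B: What look did it give the transition state?

A: The forecaster pictured one bond largely broken and the other lagging. The forecaster concluded that the transition state would be central.

B: Now the computed structures, one bond at a time. What happens to C3-C6?

A: The calculation opens with a C3-C6 distance of 1.53 Å at the reactant end of the path and arrives at a C3-C6 distance of 1.80 Å at the transition state. The forecast of 2.15 Å for C3-C6 is 0.35 Å longer than the calculated value.

B: Now O2-C1.

A: The optimised structures give an O2-C1 distance of 1.41 Å at the reactant end of the path and an O2-C1 distance of 2.15 Å at the transition state. The forecast of 1.75 Å for O2-C1 is 0.40 Å shorter than the calculated value.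

B: Is this a true saddle point, and what moves in it?

A: The transition state carries a single imaginary frequency of 809i cm-1. C3-C6 makes up 65% of the stretching of the two breaking bonds in the imaginary mode, and O2-C1 makes up 35% of the stretching of the two breaking bonds in the imaginary mode.

B: How far has each bond come?

A: Charges are IAO charges and bond orders are Wiberg bond orders in the IAO basis, at B3LYP-D3(BJ)/def2-SVP. The two breaking bonds come out as C3-C6 with a bond order of 0.54 at the transition state and O2-C1 with a bond order of 0.20.

B: And the two bonds that stay in the products?

A: The same structure has C3-C1 with a bond order of 1.32 at the transition state and C6-O2 with a bond order of 1.48.

B: Put the breaking bonds on a scale of progress.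

A: C3-C6 has covered 43% of the way to its product bond order, and O2-C1 has covered 80% of the way to its product bond order. The forecast that C3-C6 would be the more advanced bond does not hold. On average the two breaking bonds stand at 61% of their change in bond order. The blind forecast that the transition state would be central does not hold: the transition state is late.

B: Does the path break into parts?

A: The path has a single stage, with a synchronicity of 0.70 at the transition state. On the sequence, along the path O2-C1 changes before C3-C6.

B: What does the step cost in energy?

A: The level is ωB97M-V/def2-TZVP//B3LYP-D3(BJ)/def2-SVP in the gas phase and the energies are given in free energy (harmonic, 1 M), unless something else is named; a barrier is counted from the minimum at the reactant end of the path. For the whole step the calculation returns a reaction energy in free energy (harmonic, 1 M) between the minima at the two ends of the path at ωB97M-V/def2-TZVP//B3LYP-D3(BJ)/def2-SVP in the gas phase that comes to -7.9 kcal/mol.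

B: And the climb?

A: The path demands a barrier of 46.9 kcal/mol in free energy (harmonic, 1 M) above the minimum at the reactant end of the path at ωB97M-V/def2-TZVP//B3LYP-D3(BJ)/def2-SVP in the gas phase. The blind forecast of 36.0 kcal/mol for the barrier in free energy (harmonic, 1 M) above the minimum at the reactant end of the path at ωB97M-V/def2-TZVP//B3LYP-D3(BJ)/def2-SVP in the gas phase lies 10.9 kcal/mol under the calculated value.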